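How does the structure on the left of this reaction turn into the one on the right, and at what price: `COC(=O)c1ccc([CH2:3][C:9]Cl)cc1>>COC(=O)c1ccc(/[CH:3]=[CH:9]/Cl)cc1`?

As drawn, from left to right, this step is a 1,2-shift of hydrogen in a singlet carbene.

Which bonds have to change? On the left, C9 holds just two neighbours, C3 and the chlorine, while C3 holds two hydrogens, one of them H3, along with the ring. On the right, C9 holds the former H3 as well and C3 keeps one hydrogen. H3-C3 breaks, H3-C9 forms, and C3-C9 rises to a double bond.

Which groups stand beside the reacting atoms? The ring sits on C3 and carries the ester group at the position opposite. The chlorine sits on C9 and stays there. Neither group changes its bonds in the drawing.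

What does the structure look like with H3 between the two carbons? The optimised saddle point has lengths of 1.35 Å for H3-C9 and 1.29 Å for H3-C3 at the transition state. For comparison, the two ends of the path have H3-C3 measuring 1.12 Å at the reactant end of the path and H3-C9 measuring 1.09 Å at the product end of the path.

How far has each bond come by then? The bond orders are of Wiberg's kind, in the IAO basis and the charges are IAO charges, at B3LYP-D3(BJ)/def2-SVP. The saddle point carries an H3-C9 bond order of 0.42 at the transition state and an H3-C3 bond order of 0.48. H3-C9 has covered 41% of the way to its product bond order, and H3-C3 has covered 44% of the way to its product bond order. The link between the two carbons stands at a C3-C9 bond order of 1.41.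

Where between reactant and product does this structure lie? The two forming and breaking bonds have made 43% of their change in bond order on average. This is a central transition state, and the path runs in one stage.

Where does charge go among the three atoms that change their bonds? The carbon that gives up the hydrogen goes from C3 with a charge of -0.26 e at the reactant end of the path to C3 with a charge of -0.13 e at the transition state. The receiving carbon goes from C9 with a charge of -0.14 e at the reactant end of the path to C9 with a charge of -0.28 e at the transition state. The travelling atom goes from H3 with a charge of 0.19 e at the reactant end of the path to H3 with a charge of 0.25 e at the transition state.

How high is the climb to that saddle point? What follows is electronic energy at ωB97M-V/def2-TZVP on geometries from B3LYP-D3(BJ)/def2-SVP in the gas phase wherever nothing else is named, with each barrier counted from the reactant at its lowest located minimum. The calculation gives this step a barrier of 8.6 kcal/mol in electronic energy above the reactant at its lowest located minimum at ωB97M-V/def2-TZVP//B3LYP-D3(BJ)/def2-SVP in the gas phase.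

Does a continuum around the molecule shift that climb? Going from the gas phase to a conductor-like polarizable continuum model of acetonitrile at B3LYP-D3(BJ)/def2-SVP, in electronic energy, moves the barrier, counted from the reactant at its lowest located minimum, by 0.4 kcal/mol, which counts as about the same. Going from the gas phase to the SMD (solvation model based on density) continuum model of acetonitrile at B3LYP-D3(BJ)/def2-SVP, in electronic energy, lowers the barrier, counted from the reactant at its lowest located minimum, by 1.4 kcal/mol.

And where does the step end, once the new double bond stands? In the calculation the step closes with a reaction energy of -60.1 kcal/mol in electronic energy between the separate, relaxed molecules of the two sides at ωB97M-V/def2-TZVP//B3LYP-D3(BJ)/def2-SVP in the gas phase.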